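Read from the structure as drawn, the reactant `CC(=O)O/[CH:6]=[CH:2]\[CH2:3][O:7][CH:9]=[CH2:4]` carries an acetoxy group on C6, one end of a cis double bond to C2. C2 is joined to the methylene carbon C3, and C3 is bonded to the ether oxygen O7. O7 in turn bears a vinyl group made of C9 and the terminal methylene C4. In the product `CC(=O)O[C@@H:6]([CH2:4][CH:9]=[O:7])[CH:2]=[CH2:3]` the bond C4-C6 forms and the bond O7-C3 breaks. C9-O7 rises to a double bond, giving an aldehyde, and C3-C2 rises to a double bond, giving a terminal vinyl group. C4-C9 drops to a single bond, and C2-C6 drops to a single bond. The reacting atoms form a ring of six atoms at the transition state, and the shape considered is the boat.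

The forecaster reasoned that the boat should lie above the corresponding chair. It reasoned that the oxygen substituent on C6 should ease the step slightly, but that the cis geometry of the alkene would partly cancel that help. The height was therefore expected to be that of a parent chair plus a boat penalty. For the reaction energy, the forecaster reasoned that a strong carbonyl bond would replace the weaker bonding of an enol ether. It thought that the lost conjugation between the ester oxygen and its double bond would offset a part of this gain.

A convention is needed at this point: barriers are counted from the reactant at its lowest located minimum; unless something else is named they are given in electronic energy, in the gas phase, at ωB97M-V/def2-TZVP//B3LYP-D3(BJ)/def2-SVP. For this saddle point the calculation finds a barrier of 38.6 kcal/mol in electronic energy above the reactant at its lowest located minimum at ωB97M-V/def2-TZVP//B3LYP-D3(BJ)/def2-SVP in the gas phase. On the height of the step, the blind forecast of 31.0 kcal/mol for the barrier in electronic energy above the reactant at its lowest located minimum at ωB97M-V/def2-TZVP//B3LYP-D3(BJ)/def2-SVP in the gas phase was 7.6 kcal/mol too low. The blind forecast of -17.0 kcal/mol for the reaction energy in electronic energy between the separate, relaxed molecules of the two sides at ωB97M-V/def2-TZVP//B3LYP-D3(BJ)/def2-SVP in the gas phase was 0.2 kcal/mol too low, which counts as a hit.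

The same saddle point can be quoted in other kinds of energy. As a start, going from electronic energy to electronic energy with zero-point energy at B3LYP-D3(BJ)/def2-SVP in the gas phase lowers the barrier, counted from the reactant at its lowest located minimum, by 2.1 kcal/mol. The enthalpy of activation is the difference in enthalpy between the transition state and the reactant, that is, the electronic difference with zero-point and thermal terms added. In this case going from electronic energy to enthalpy at B3LYP-D3(BJ)/def2-SVP in the gas phase lowers the barrier, counted from the reactant at its lowest located minimum, by 2.3 kcal/mol. The harmonic treatment then yields a barrier of 37.4 kcal/mol in free energy (harmonic, 1 atm) above the reactant at its lowest located minimum at ωB97M-V/def2-TZVP//B3LYP-D3(BJ)/def2-SVP in the gas phase. With the low modes treated differently and the other standard state, the computed value is a barrier of 37.0 kcal/mol in free energy (low modes after Grimme, 1 M) above the reactant at its lowest located minimum at ωB97M-V/def2-TZVP//B3LYP-D3(BJ)/def2-SVP in the gas phase.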